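The furan ring of `COC(=O)[c:4]1[cH:6][cH:1][cH:5]o1` carries a methyl ester group on C4, one of the two carbons bonded to the ring oxygen; the other such carbon, C5, bears a hydrogen. In `[O:8]=[CH:7]CC(F)F`, C7 is the aldehyde carbon, O8 is its oxygen, and the remaining substituent on C7 is a difluoroethyl group. As drawn, the two molecules meet in `COC(=O)[c:4]1o[cH:5][cH:1][cH:6]1.FC(F)C[CH:7]=[O:8]>>COC(=O)[C@@:4]12O[C@@H:5]([CH:1]=[CH:6]1)[C@@H:7](CC(F)F)[O:8]2`. As drawn, from left to right, this step is a hetero-Diels-Alder reaction of a diene with a heterodienophile. In the drawn product, C5-C7 and C4-O8 are new bonds, C1-C6 rises to a double bond, and C5-C1, C6-C4 and C7-O8 each drop to a single bond. The transition state is endo, and its reacting atoms form a ring of six atoms.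

The forecaster reasoned that a furan ring makes a poor diene and that an aldehyde is a weak partner unless strongly activated. It thought the difluoroethyl group too remote to help much, and it argued that the ester group on C4 would bring no help either. For the energy of the adduct, the forecaster reasoned that turning two pi bonds into two sigma bonds should pay well. It expected the lost stabilisation of the furan ring and the bicyclic framework to erode that gain. It concluded that the reaction should still release some energy.

From here on, unless the sentence names something else, read every energy as electronic energy at ωB97M-V/def2-TZVP on geometries from B3LYP-D3(BJ)/def2-SVP in the gas phase and every barrier as measured from the separated molecules. The calculation finds a barrier of 27.1 kcal/mol above the separated molecules, in electronic energy at ωB97M-V/def2-TZVP//B3LYP-D3(BJ)/def2-SVP in the gas phase. The blind forecast of 27.0 kcal/mol for the barrier in electronic energy above the separated molecules at ωB97M-V/def2-TZVP//B3LYP-D3(BJ)/def2-SVP in the gas phase was 0.1 kcal/mol too low, which counts as a hit.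

The other kinds of energy now come in turn. Zero-point motion brings a barrier of 28.8 kcal/mol above the separated molecules, in electronic energy with zero-point energy at ωB97M-V/def2-TZVP//B3LYP-D3(BJ)/def2-SVP in the gas phase. The enthalpy of activation is the enthalpy difference between the transition state and the starting point, which includes the zero-point energy, the thermal energy and the pressure-volume term. For this quantity the step has a barrier of 28.0 kcal/mol above the separated molecules, in enthalpy at ωB97M-V/def2-TZVP//B3LYP-D3(BJ)/def2-SVP in the gas phase. Passing to free energy brings a barrier of 42.3 kcal/mol above the separated molecules, in free energy (harmonic, 1 atm) at ωB97M-V/def2-TZVP//B3LYP-D3(BJ)/def2-SVP in the gas phase. Treating the low modes after Grimme yields a barrier of 43.3 kcal/mol above the separated molecules, in free energy (low modes after Grimme, 1 atm) at ωB97M-V/def2-TZVP//B3LYP-D3(BJ)/def2-SVP in the gas phase. A change of standard state leads instead to a barrier of 40.4 kcal/mol above the separated molecules, in free energy (harmonic, 1 M) at ωB97M-V/def2-TZVP//B3LYP-D3(BJ)/def2-SVP in the gas phase. With both changes in place, the count comes to a barrier of 41.4 kcal/mol above the separated molecules, in free energy (low modes after Grimme, 1 M) at ωB97M-V/def2-TZVP//B3LYP-D3(BJ)/def2-SVP in the gas phase.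

All of these count from the separated molecules. The minimum at the reactant end of the path offers a second zero, and from there the calculation places a barrier of 31.3 kcal/mol above the complex of the two partners, in electronic energy at ωB97M-V/def2-TZVP//B3LYP-D3(BJ)/def2-SVP in the gas phase. The same zero carries a barrier of 35.8 kcal/mol above the complex of the two partners, in free energy (harmonic, 1 atm) at ωB97M-V/def2-TZVP//B3LYP-D3(BJ)/def2-SVP in the gas phase. The distance between the two zeros is a question of its own. Counted from the complex of the two partners the barrier in electronic energy at B3LYP-D3(BJ)/def2-SVP in the gas phase is 6.3 kcal/mol higher than counted from the separated molecules. One caution: in a basis of this size each partner borrows the other's basis functions once the two are close, which lowers the complex and the transition state by a few kcal/mol against the separated molecules (basis-set superposition).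

What remains is where the step leads. The path ends with a reaction energy of 11.0 kcal/mol between the minima at the two ends of the path, in electronic energy at ωB97M-V/def2-TZVP//B3LYP-D3(BJ)/def2-SVP in the gas phase. The same path shows a reaction energy of 18.3 kcal/mol between the minima at the two ends of the path, in electronic energy at B3LYP-D3(BJ)/def2-SVP in the gas phase. The two sides stand at a reaction energy of 4.4 kcal/mol between the separate, relaxed molecules of the two sides, in electronic energy at ωB97M-V/def2-TZVP//B3LYP-D3(BJ)/def2-SVP in the gas phase. The blind forecast of -5.0 kcal/mol for the reaction energy in electronic energy between the separate, relaxed molecules of the two sides at ωB97M-V/def2-TZVP//B3LYP-D3(BJ)/def2-SVP in the gas phase was 9.4 kcal/mol too low.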